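The labelled reaction `O1[C@@H]([C@@H](O)[C@H](O)[C@@H](O)[C@@H]1Oc1c([c:9]c(OC[CH:3]=[CH2:2])c(c1)-c1ccccc1)-c1ccccc1)CO>>c1ccccc1-c1c(cc(c2OC[C@H:3]([c:9]21)[CH2:2])-c1ccccc1)O[C@@H]1O[C@H](CO)[C@@H](O)[C@@H]([C@H]1O)O` shows what surrounds the reacting atoms. C9 is a carbon of the central benzene ring and bears the unpaired electron. One neighbour of C9 carries a phenyl group. The other neighbour carries the allyloxy chain, in which an oxygen atom and a methylene group separate the ring from C3, and C3 is double-bonded to the terminal carbon C2. A second phenyl group sits on the central ring, and so does an oxygen link to a sugar ring with three hydroxyl groups and a hydroxymethyl group. Between the two sides C3-C9 forms, and as drawn no bond breaks. C2-C3 becomes a single bond, and in the product the unpaired electron stands on C2, a methylene carbon outside the new ring. The change drawn is a closure of a five-membered ring by an aryl radical onto an allyl group. How far apart are C3 and C9 at the saddle point? The calculation returns C3-C9 at 2.37 Å at the transition state. And how long is C2-C3 in each of the three structures? Set side by side, they have C2-C3 of length 1.32 Å at the reactant end of the path, a C2-C3 distance of 1.34 Å at the saddle and a C2-C3 distance of 1.48 Å at the path's product end. Beside these stands a C3-C9 distance of 1.53 Å at the path's product end. Two questions remain: how large is the barrier, and what energy separates the two sides? For the energies, barriers count from the starting minimum, as gas-phase electronic energy. The origin of both energies and geometries is a neural network potential named OrbMol v2. This step has a barrier of 1.2 kcal/mol. Next comes a reaction energy that comes to -34.9 kcal/mol from one end of the path to the other. The path started from one starting conformer. The potential imitates ωB97M-V/def2-TZVPD.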